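Start with the groups on and next to the reacting atoms, as drawn in `CC(=O)[C:2](=[O:6])[C@@H:7](C)[Si:3](C)(C)C>>CC(=O)/[C:2]([O:6][Si:3](C)(C)C)=[CH:7]\C`. The step drawn here, read from left to right, is a 1,3-shift of a silyl group from carbon to oxygen.

What is the reactant, `CC(=O)[C:2](=[O:6])[C@@H:7](C)[Si:3](C)(C)C`? It is a single open-chain molecule with two carbonyl groups side by side. Look at C2: it is a ketone carbon, double-bonded to O6, and it bears an acetyl group on one side and C7 on the other. And what sits on C7? It is a stereocentre with four different neighbours: a hydrogen, a methyl group, C2 and the silicon atom Si3. Si3 belongs to a trimethylsilyl group, so it carries three methyl groups and has C7 as its fourth neighbour. O6 is bonded to C2 alone, and as drawn it shares no bond with Si3.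

How many molecules take part? Just one, since reactant and product are isomers. Which bonds change on the way across? The Si3-C7 bond breaks and the Si3-O6 bond forms. C2-O6 drops to a single bond, and C7-C2 rises to a double bond.

What is new in the product, `C/[CH:7]=[C:2](/[O:6][Si:3](C)(C)C)C(C)=O`? O6 now links C2 to Si3, and the trimethylsilyl group sits on oxygen. C2 and C7 are joined by a carbon-carbon double bond, and C7 bears its hydrogen and its methyl group and is no longer a stereocentre. The acetyl group stays on C2, drawn the same on both sides.

Barriers from the reactant at its lowest located minimum, in electronic energy, in the gas phase, on geometries optimised at B3LYP-D3(BJ)/def2-SVP. The barrier of this step: 33.3 kcal/mol at B3LYP/def2-SVP; 34.8 kcal/mol at B3LYP-D3(BJ)/def2-SVP; the move, +1.5 kcal/mol. In its class, 118 steps computed alike, the same change comes to +1.0 kcal/mol in the median and to between -0.1 kcal/mol and +1.7 kcal/mol in eight of ten: this step lies inside that span. For a next step of this class computed alike: add the class's median to the barrier at B3LYP/def2-SVP and allow for 1.1 kcal/mol: in eight of ten or more of these steps the sum lay that near the barrier at B3LYP-D3(BJ)/def2-SVP. On this step itself 33.3 kcal/mol with the median added gives 34.3 kcal/mol, 0.5 kcal/mol from the 34.8 kcal/mol at B3LYP-D3(BJ)/def2-SVP: within that allowance; without the median added the miss is 1.5 kcal/mol; this step is one of the 118 steps counted.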